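The bonds to be made in `C[c:4]1[n:1][n:6][cH:3][n:10][n:9]1.COC[C:11]#[C:7]C>>COC[C:11]1=[C:7](C)[C@@:4]2(C)[N:1]=[N:6][C@@H:3]1[N:10]=[N:9]2` are C4-C7 and C3-C11, and no bond is drawn as breaking. As drawn, from left to right, this step is a Diels-Alder reaction of an azine with an alkyne. The azine is a six-membered ring of four nitrogens and two carbons, and its atoms run C4, N1, N6, C3, N10, N9 around the ring. C4 bears a methyl group and C3 bears a hydrogen, with the N1-N6 pair between them on one side and the N9-N10 pair on the other. The alkyne is an open chain in which C7 bears a methyl group and C11 bears a methoxymethyl group. C4-C7 joins two carbons that each bear a methyl group, while C3-C11 joins the hydrogen-bearing carbon to the carbon with the methoxymethyl group. The product is a bicycle with C3 and C4 as its bridgeheads, linked by three bridges of two atoms each: C7-C11, N1-N6 and N9-N10. Any two of these bridges close a six-membered ring. C7-C11, the triple bond of the alkyne, stands as a double bond in the product. N1-N6 and N9-N10 each rise to a double bond. C4-N1, C4-N9, N6-C3 and N10-C3 each drop to a single bond. One set of geometries, optimised at B3LYP-D3(BJ)/def2-SVP, serves both levels; electronic energies in the gas phase are used throughout; each reaction energy is taken between the separate, relaxed molecules of the two sides. For this step the calculation gives a reaction energy of -40.2 kcal/mol at B3LYP-D3(BJ)/def2-SVP and of -34.3 kcal/mol at B3LYP-D3(BJ)/def2-TZVP; the shift is +5.9 kcal/mol. Over 182 counted steps of this class, the median shift is +5.2 kcal/mol, with eight of ten between +4.1 kcal/mol and +6.1 kcal/mol; this step, one of those counted, lies inside that span. Given a further step of the class, the reaction energy at B3LYP-D3(BJ)/def2-TZVP is estimated as the one at B3LYP-D3(BJ)/def2-SVP plus 5.2 kcal/mol; 1.1 kcal/mol is the margin, as far as that span reaches from the median; what the margin covers is the shift's spread among the counted steps, not the error of either level. Applied to this step, the rule turns -40.2 kcal/mol into -35.0 kcal/mol (plus 5.2 kcal/mol); the value computed at B3LYP-D3(BJ)/def2-TZVP is -34.3 kcal/mol; the two values lie 0.7 kcal/mol apart, inside the margin; without the median shift the two values lie 5.9 kcal/mol apart.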